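The ring of atoms in which the bonds change can be picked out of the reaction as drawn, `CC(=O)[CH:9]=[N+:1]=[N-:2].C[C:8]([N+](=O)[O-])=[CH2:5]>>CC(=O)[C@H:9]1[N:1]=[N:2][CH2:5][C@:8]1(C)[N+](=O)[O-]`. At the transition state the reacting atoms form a ring of five atoms, C9, N1, N2, C5 and C8, and in the calculation that transition state has the acetyl carbonyl group turned s-cis to the reacting C9-N1 double bond.

Take the left partner first, as you would at a drawing board. It is a diazo ketone. C9 carries one hydrogen and an acetyl group, and from C9 runs a chain of two nitrogens, with the formal plus charge on N1 and the formal minus charge on N2. N2 is the open end of that chain. The right partner is a nitroalkene. C8 carries a methyl group and the nitro group, and its double bond runs to C5, a plain methylene end. So three ring atoms come from the diazo ketone and two from the alkene.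

Which end meets which? The drawing answers that. C9 joins C8, and N2 joins C5, so the two carbons that carry groups become neighbours, and the methylene carbon ends up bonded to nitrogen. Two bonds form in the same step, C9-C8 and N2-C5. C9-N1 drops to a single bond, and C8-C5 drops to a single bond.

The product is a five-membered ring, a pyrazoline. N1 and N2 carry no formal charge there, and the two stand joined by a double bond inside the ring. C9 keeps its hydrogen and its acetyl group, C8 keeps its methyl and nitro groups, and C5 is a ring methylene between C8 and N2. C9 and C8 are both drawn as stereocentres.

Each number in a solvent rests on single points at the gas-phase geometries, in electronic energy at B3LYP-D3(BJ)/def2-SVP, and is set against the gas phase; the barrier is counted from the complex of the two partners; up to 0.5 kcal/mol counts as about the same. In the calculation, closing the ring costs a barrier of 23.1 kcal/mol in the gas phase. In the conductor-like model acetonitrile lowers the barrier by 1.2 kcal/mol and toluene lowers it by 0.7 kcal/mol. In SMD acetonitrile lowers the barrier by 1.9 kcal/mol and toluene lowers it by 0.9 kcal/mol. Between the conductor-like model and SMD the barrier differs most for acetonitrile: by 0.7 kcal/mol, SMD's being the lower. The charges are IAO charges. The labelled atoms are C9, N1, N2, C5 and C8, the ring atoms of the product as drawn: C9-C8 and N2-C5 are the new bonds, C9-N1 and C8-C5 each drop to a single bond, and N1-N2 is drawn double on both sides of the arrow. The labelled atoms bear 0.34 e less charge, whatever its sign, at the transition state than at the reactant end of the path. Of every 100 steps computed alike whose labelled atoms bear over 0.10 e less charge, signs aside, at the transition state, acetonitrile in the conductor-like model lowers the barrier in 31, leaves it about the same in 37 and raises it in 32: this step is one of the 31 with the lower barrier; in SMD acetonitrile lowers this step's barrier.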